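The step as drawn is `CO[B:3](OC)[CH2:7][C:8](C1CCC1)=[O:9]>>CO[B:3](OC)[O:9][C:8](C1CCC1)=[CH2:7]`. B3-O9 forms. B3-C7 breaks. As drawn, from left to right, this step is a 1,3-shift of boron from carbon to oxygen in an alpha-boryl ketone.

The reactant is a ketone with a boron substituent on the carbon next to the carbonyl group. C8 is the carbonyl carbon: it carries O9 through a double bond, C7 through a single bond, and a cyclobutyl group as its third substituent. That group is a saturated four-membered carbocycle joined to C8 through one ring carbon, and it stands intact in the drawn product. C7 is a methylene carbon: it bears two hydrogens, and its two remaining bonds run to C8 and B3. B3 bears C7 and two methoxy groups, three substituents in all, and carries no formal charge. The two methoxy groups stand on B3 on both sides of the arrow. O9 is bonded to C8 alone in the reactant.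

The four atoms B3, C7, C8 and O9 form a chain in the reactant, with B3 and O9 at its ends. Beside the two bonds named at the start, two others change: C7-C8 rises to a double bond and C8-O9 drops to a single bond. In the product, B3 bears three oxygen atoms, O9 and the two methoxy oxygens, and O9 links B3 to C8. C7 is now a terminal methylene carbon, doubly bonded to C8, and C8 keeps its cyclobutyl group.

Gas phase, electronic energies, barriers from the reactant at its lowest located minimum; the geometries come from B3LYP-D3(BJ)/def2-SVP. 29.1 kcal/mol at B3LYP-D3(BJ)/def2-SVP, 26.9 kcal/mol at ωB97M-V/def2-TZVP: this step's barrier moves by -2.2 kcal/mol between the two. The 41 steps of its class computed alike show -1.8 kcal/mol in the median for that change, eight of ten between -2.7 kcal/mol and -0.8 kcal/mol: this step lies inside that span. For a next step of this class computed alike: add the class's median to the barrier at B3LYP-D3(BJ)/def2-SVP and allow for 1.0 kcal/mol: in eight of ten or more of these steps the sum lay that near the barrier at ωB97M-V/def2-TZVP. This step's own sum, 27.3 kcal/mol, misses its barrier at ωB97M-V/def2-TZVP by 0.4 kcal/mol: within the allowance; without the median added the miss is 2.2 kcal/mol; this step is itself among the 41 steps counted.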